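`c1ccc([C:8]#[N+:6][CH2-:1])cc1.C[N:5]=[CH2:3]`

In the step as drawn, a phenyl ring sits on C8, a methyl group sits on N5, and C1 and C3 each carry two hydrogens: `c1ccc([C:8]#[N+:6][CH2-:1])cc1.C[N:5]=[CH2:3]>>C[N:5]1[CH2:1][N:6]=[C:8](c2ccccc2)[CH2:3]1`. As drawn, from left to right, this step is a 1,3-dipolar cycloaddition of a nitrile ylide to an imine.

On the left stand two separate molecules. The nitrile ylide, `[CH2-:1][N+:6]#[C:8]c1ccccc1`, is a chain of three heavy atoms besides its phenyl ring: C1 at one end with a formal negative charge, N6 in the middle with a formal positive charge, and C8 at the other end, at the far side of a carbon-nitrogen triple bond. The imine, `[CH2:3]=[N:5]C`, has a double bond between C3 and N5. On the right stands one molecule, `C[N:5]1[CH2:1][N:6]=[C:8](c2ccccc2)[CH2:3]1`, and it carries no formal charge. Two bonds form. C8-C3 is a new bond from the ylide's phenyl-bearing carbon to the imine's methylene end, and C1-N5 is a new bond from the ylide's methylene end to the imine's nitrogen. No link between two atoms is lost altogether, but C3-N5 drops to a single bond, and the ylide's carbon-nitrogen triple bond appears in the product as a double bond. The new ring holds five atoms, three carbons and two nitrogens.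

The level is B3LYP-D3(BJ)/def2-SVP in the gas phase, for geometries and harmonic frequencies too; both reaction energies are taken between the separate, relaxed molecules of the two sides, the reactant side's energy being taken off the product side's; in this class two molecules become one. In electronic energy the reaction energy is -64.8 kcal/mol, with zero-point energy -59.0 kcal/mol: this step's correction comes to +5.8 kcal/mol. Zero-point energy is what vibrations hold even at absolute zero; where two molecules join, part of their translation and rotation turns into new vibrations, which add to the product side's zero-point energy. Leaving the class aside and counting all 22,029 computed steps in which two molecules become one, none larger than 28 non-hydrogen atoms, around a median of +4.5 kcal/mol, four in five of the corrections lie from +3.4 kcal/mol to +5.6 kcal/mol; without a class to go by, the estimate is the electronic reaction energy plus 4.5 kcal/mol, give or take 1.1 kcal/mol. That margin comes from the classes counted, most of them cycloadditions, and holds less often outside them. Counting this class alone, 45 steps give a median correction of +5.9 kcal/mol, four in five between +5.7 kcal/mol and +6.5 kcal/mol; the step told here stands inside that range. The class's rule gives a further step's reaction energy with zero-point energy as its electronic reaction energy plus 5.9 kcal/mol, give or take 0.6 kcal/mol (how far that range reaches from its median); what the margin covers is the correction's spread, not the error of a reaction energy. On this step the coarser rule gives -60.3 kcal/mol against -59.0 kcal/mol computed: 1.3 kcal/mol apart, outside the coarser rule's margin of 1.1 kcal/mol. By the class's rule the estimate is -64.8 kcal/mol plus 5.9 kcal/mol, or -58.9 kcal/mol: a gap of 0.1 kcal/mol to the computed -59.0 kcal/mol, inside that rule's margin of 0.6 kcal/mol; here the class's rule comes nearer.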